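`CC(C)(C)/[CH:4]=[CH:8]\[CH2:1][N:2]=[N+:5]=[N-:7]>>CC(C)(C)[C@H:4]([CH:8]=[CH2:1])[N:7]=[N+:5]=[N-:2]`

`COc1cccc(/[CH:4]=[CH:8]\[CH2:1][N:2]=[N+:5]=[N-:7])c1>>COc1cccc([C@H:4]([CH:8]=[CH2:1])[N:7]=[N+:5]=[N-:2])c1`

The two reactions drawn here belong to one class: read from left to right, each is a [3,3]-sigmatropic shift of an allylic azide (Winstein rearrangement).

The two structures differ at one position: the group on C4 is a tert-butyl group in the tert-butyl member and a 3-methoxyphenyl group in the 3-methoxyphenyl member, joined to C4 through the ring carbon meta to the methoxy group. Everything else in the drawings is common to both. Each reactant is an allylic azide: C4 and C8 share the carbon-carbon double bond, C8 is joined to the methylene carbon C1, and C1 carries the azide chain through N2, with N5 in the centre and N7 at the free end. In both reactions the new bond N7-C4 forms and the bond N2-C1 breaks. In the same step, C1-C8 rises to a double bond and C8-C4 drops to a single bond. The varied group stands directly on C4, an atom that gains a bond to nitrogen, at one end of the allyl unit; C1 lies at the other end. Each product is again an allylic azide. Its C4 is a stereocentre bearing a hydrogen, the varied group, C8 and the azide chain through N7, while C8 and C1 form a terminal vinyl group and N2 is the free end of the chain.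

The numbers compared are electronic energies at B3LYP-D3(BJ)/def2-SVP; the geometries come from the gas phase for both media; both members' barriers are counted from the reactant at its lowest located minimum; gaps of 1.0 kcal/mol or less are left uncalled. In the gas phase, the tert-butyl member has a barrier of 24.3 kcal/mol and the 3-methoxyphenyl member one of 26.9 kcal/mol: the tert-butyl member has the lower one, by 2.6 kcal/mol. In a conductor-like polarizable continuum model of acetonitrile the barrier is 22.8 kcal/mol for the tert-butyl member and 24.8 kcal/mol for the 3-methoxyphenyl member; the tert-butyl member's is the lower by 2.0 kcal/mol. The barriers move by -1.5 kcal/mol for the tert-butyl member and by -2.1 kcal/mol for the 3-methoxyphenyl member between the gas phase and the conductor-like model of acetonitrile; the gap, the 3-methoxyphenyl member's barrier less the tert-butyl member's, goes from +2.6 kcal/mol to +2.0 kcal/mol: a move of 0.6 kcal/mol. For the 106 pairs counted in this class, which 82 reactions make up, a single barrier moves by a median of 1.6 kcal/mol, the gap of a pair by a median of 1.3 kcal/mol, signs left aside; eight of ten gaps keep within 1.9 kcal/mol; where the gap is called in the gas phase, in 92 pairs, the order holds in the conductor-like model of acetonitrile in 88, turns in none and is too close to call in 4; this pair is one of those counted. For a further pair of this class, take the gap in the gas phase as the estimate of the gap in the conductor-like model of acetonitrile, usually to within 1.9 kcal/mol; the barriers themselves move somewhat further: 1.6 kcal/mol in the median against 1.3 kcal/mol, less than twice as far; how true the continuum model is lies outside these numbers. Here the gap moves by 0.6 kcal/mol and so lies within the 1.9 kcal/mol that eight of ten keep; and the order stands: the lower barrier is the tert-butyl member's in the gas phase and in the conductor-like model of acetonitrile.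

How often such an estimate holds was counted on some computed cases of the class; for further cases it may hold less often.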